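Let us put the step on the board and read it from the left: `COC(=O)c1c(C)[nH]c(C)c1C(=O)c1ccccc1C(=O)O[c:5]1c(O)cc[cH:1][cH:4]1.[CH3:8]>>COC(=O)c1c(C)[nH]c(C)c1C(=O)c1ccccc1C(=O)O[C:5]1C(O)=CC=[CH:1][C@@H:4]1[CH3:8]`.

The forecaster pictured C4 going from flat to tetrahedral, and it judged that the new bond would cost the ring its aromatic stabilisation. In kind, the step is an addition of a small carbon radical to a carbon of a six-membered aromatic ring. We can read a few things straight off the drawing. C8 is the carbon of the methyl radical, C4 is a ring carbon bearing hydrogen, and its neighbour C5 bears the oxygen of the ester group. One bond forms, C4-C8. In the product as drawn, C5-C4 and C4-C1 are single bonds, and C4 carries both C8 and its hydrogen.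

The forecaster reasoned that a new carbon-carbon single bond gained for a pi bond should make the step clearly exothermic. It reasoned that the small radical should be nearly neutral in polarity, and that substituents should tune the barrier only modestly. The forecaster expected attack at C4 to place the unpaired electron on C5, on C1 and on the ring carbon para to C4. It thought the oxygen on C5 could lend mild extra stabilisation. It thought the hydroxyl group would contribute little. The forecaster assumed that a weak long-range attraction between the radical and this large substrate would slightly lower the electronic energy of the transition state. It reasoned from plain benzene as a yardstick, and it concluded that these two effects should bring the barrier a little below that value. The forecaster also judged that an exothermic step should have an early transition state with a long forming bond.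

Now we turn to the calculation: the zero is the isolated molecules, in gas-phase electronic energy. Both energies and geometries were taken from OrbMol v2, which is a neural network potential.

For the overall energy of the step, the computation yields a -17.9 kcal/mol reaction energy, between the separated, relaxed molecules of the two sides. How high is the step itself? We have a barrier of 7.1 kcal/mol. The blind guess of 6.5 kcal/mol for the barrier proved 0.6 kcal/mol too low. The path began from one initial conformer.

Let us look at the ring bonds around C4. The optimised structures have a C5-C4 separation of 1.38 Å at the reactant end, C5-C4 measuring 1.41 Å in the transition structure and C5-C4 measuring 1.49 Å at the path's product end. Beside these we write C4-C1 measuring 1.39 Å at the path's start, C4-C1 measuring 1.41 Å at the saddle point and C4-C1 measuring 1.50 Å at the path's end.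

And what of the new bond itself? In the product we find C4-C8 measuring 1.54 Å at the path's end. At the saddle point we read C4-C8 measuring 2.18 Å in the transition structure. The guess of 2.27 Å for C4-C8 proved 0.09 Å too long. The potential approximates ωB97M-V/def2-TZVPD. To agree with DFT on similar steps, the energy of the separated reactants was raised by four tenths of a kcal/mol.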